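How far must the ring bond from oxygen to the substituted carbon stretch before this small ring gives way, and what does the opening cost?

The step as drawn is `c1coc([C@H:4]2[CH:5]=[CH:7][O:2]2)n1>>c1coc(/[CH:4]=[CH:5]\[CH:7]=[O:2])n1`.

As drawn, from left to right, this step is a four-electron ring opening of a 2H-oxete.

Start with what the drawing alone tells us. The reactant holds a four-membered ring of O2, C4, C5 and C7, with a double bond between C5 and C7. C4 carries one hydrogen and an oxazole ring, attached through the ring carbon that lies between its oxygen and its nitrogen. In the product the ring is gone: an open chain runs from the oxazole ring through C4, C5 and C7 to a carbonyl oxygen, O2.

Now the bookkeeping. One bond breaks, O2-C4, and no bond forms between atoms that were apart. O2-C7 rises to a double bond, C5-C4 rises to a double bond, and C7-C5 drops to a single bond. Four bonds are therefore involved, and the drawing leaves open how far each has moved at the saddle point.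

Begin with the bond that has to go. How long is it there? The optimised structures have an O2-C4 distance of 1.48 Å at the reactant end of the path and an O2-C4 distance of 2.04 Å at the transition state.

A distance alone leaves the other three bonds unanswered, and bond orders can speak for all four; the charges are IAO charges and the bond orders are of Wiberg's kind, in the IAO basis, at B3LYP-D3(BJ)/def2-SVP. The calculation finds a bond order of 0.46 for O2-C4 at the transition state, and O2-C4 has made 53% of its change in bond order. Around the remaining atoms of the ring, the saddle point has a bond order of 1.36 for O2-C7, a bond order of 1.19 for C5-C4 and a bond order of 1.54 for C7-C5.

Where between reactant and product does this structure lie? The transition state is central. How many stages does the path pass through? The path has a single stage.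

What happens to the charge on the two ends of the breaking bond? The oxygen end carries -0.37 e on O2 at the reactant end of the path and -0.43 e on O2 at the transition state. The carbon end carries 0.09 e on C4 at the reactant end of the path and 0.07 e on C4 at the transition state.

That leaves the energies, and their terms need stating: unless something else is named, an energy here is an electronic energy at ωB97M-V/def2-TZVP on geometries from B3LYP-D3(BJ)/def2-SVP in the gas phase, and a barrier is counted from the reactant at its lowest located minimum. How high is the pass? Crossing it takes a 29.2 kcal/mol barrier in electronic energy above the reactant at its lowest located minimum at ωB97M-V/def2-TZVP//B3LYP-D3(BJ)/def2-SVP in the gas phase. And where does the step end? The open chain stands at a reaction energy in electronic energy between the separate, relaxed molecules of the two sides at ωB97M-V/def2-TZVP//B3LYP-D3(BJ)/def2-SVP in the gas phase that comes to -27.0 kcal/mol.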